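`CS[C:8]1=[CH:11][C@@H:1]2[C:6](=O)[O:3][C@H:4]1[CH:5]=[C:9]2C(F)(F)F>>O=[C:6]=[O:3].CS[c:8]1[cH:4][cH:5][c:9](C(F)(F)F)[cH:1][cH:11]1`

`O=[C:6]1[C@@H:1]2[C:9](C(F)(F)F)=[CH:5][C@H:4]([O:3]1)[C:8](C(F)(F)F)=[CH:11]2>>O=[C:6]=[O:3].FC(F)(F)[c:9]1[cH:1][cH:11][c:8](C(F)(F)F)[cH:4][cH:5]1`

The two reactions shown share their class: either one, taken from left to right as drawn, is a retro-Diels-Alder loss of carbon dioxide from the bicyclic adduct of a 2-pyrone and an alkyne.

One group is swapped between the two structures: C8 carries a methylthio group in the methylthio member and a trifluoromethyl group in the trifluoromethyl member. On the left-hand side of each reaction stands one bicyclic molecule with C1 and C4 as its bridgeheads. Three bridges link them: the ester bridge of C6 and O3, the double bond between C11 and C8, and the double bond between C9 and C5. On the right-hand side stand two molecules: carbon dioxide, made up of C6, O3 and the carbonyl oxygen on C6, and a benzene ring of C1, C11, C8, C4, C5 and C9.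

In both members C1-C6 and C4-O3 break, and no bond joins two atoms that were apart on the left. O3-C6 rises to a double bond in carbon dioxide. In the new ring C1-C9, C1-C11, C4-C5 and C4-C8, drawn single on the left, gain double-bond character, while C9-C5 and C11-C8 are drawn double on the left and as benzene ring bonds on the right.

On the left the changed group sits on C8, an end of C11-C8 and of C4-C8. That puts it next to C4, an atom of the breaking C4-O3 bond, and C11 stands between C8 and C1, the atom where C1-C6 breaks. On the right the group is on the ring carbon C8, between C4 and C11 and across the ring from C9.

Lower means more negative or less positive, and a lower member is named only where the two differ by more than 1.0 kcal/mol; the structures of reactants and products were optimised once, in the gas phase, and both media use them; either member's reaction energy is a difference between the separate, relaxed molecules of the two sides: right-hand side less left-hand side; the four reaction energies are electronic energies, computed at B3LYP-D3(BJ)/def2-SVP.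

Taken in the gas phase, the reaction energy is -46.1 kcal/mol in the methylthio member's case and -48.2 kcal/mol in the trifluoromethyl member's: the trifluoromethyl member is lower in reaction energy by 2.1 kcal/mol.

In a conductor-like polarizable continuum model of acetonitrile the methylthio member shows a reaction energy of -43.4 kcal/mol, the trifluoromethyl member one of -45.2 kcal/mol; the difference comes to 1.8 kcal/mol, and the lower value belongs to the trifluoromethyl member.

The difference, the trifluoromethyl member's reaction energy less the methylthio member's, is itself a reaction energy: that of a formal exchange, the trifluoromethyl member's reaction run forwards and the methylthio member's run backwards.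

From the gas phase to the conductor-like model of acetonitrile, +2.7 kcal/mol is the shift of the methylthio member's reaction energy and +3.0 kcal/mol that of the trifluoromethyl member's; with its sign, the difference is -2.1 kcal/mol before and -1.8 kcal/mol after the change, 0.3 kcal/mol apart.

In this class, where 326 pairs of 245 reactions are counted, this change of medium shifts a reaction energy by 3.1 kcal/mol and the difference within a pair by 0.3 kcal/mol, median sizes; in eight pairs out of ten the difference changes by at most 0.5 kcal/mol; a lower member is named in the gas phase in 247 pairs; in the conductor-like model of acetonitrile that member stays lower in 234, gives way in none, and the call is too close in 13; this pair was itself counted.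

If a further pair from the class is to be judged, no correction is applied: the difference in the gas phase is taken over in the conductor-like model of acetonitrile, and eight times out of ten that misses by 0.5 kcal/mol or less; of the 247 ranked pairs the ranking survives in 234; one reaction energy alone shifts by 3.1 kcal/mol in the median, at least double the 0.3 kcal/mol of a difference; the counts compare one setting with the other and give no verdict on the continuum model.

In this pair the difference changes by 0.3 kcal/mol, within the rule's 0.5 kcal/mol; and the trifluoromethyl member keeps the lower reaction energy from the gas phase to the conductor-like model of acetonitrile.

How often such an estimate holds was counted on some computed cases of the class; for further cases it may hold less often.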